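Take this reaction, class: `[CH:8]#[N+:3][O-:5].CC(=O)/[CH:9]=[CH:1]/C(F)(F)F>>CC(=O)[C@@H:9]1[O:5][N:3]=[CH:8][C@H:1]1C(F)(F)F`. Which bonds have to be made, and which have to give way? Two new bonds form, C8-C1 and O5-C9. No bond breaks outright. Instead, C8-N3 drops to a double bond and C1-C9 drops to a single bond. N3-O5 is drawn single on both sides.

Now take each partner in turn. What do you have on the left? `[CH:8]#[N+:3][O-:5]` is a nitrile oxide: a chain of three heavy atoms, C8, N3 and O5, with one hydrogen on C8, a triple bond from C8 to N3, a formal plus charge on N3 and a formal minus charge on O5. The other partner, `CC(=O)/[CH:9]=[CH:1]/C(F)(F)F`, is an open chain with a carbon-carbon double bond between C9 and C1. C9 carries the acetyl group, C1 carries the trifluoromethyl group, and each of these two carbons has one hydrogen.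

Which end goes to which? The labels tell you. The ends of the three-atom chain are C8 and O5, and the ends of the double bond are C1 and C9. C8 joins C1, the carbon with the trifluoromethyl group, and O5 joins C9, the carbon with the acetyl group.

Now walk round the product, `CC(=O)[C@@H:9]1[O:5][N:3]=[CH:8][C@H:1]1C(F)(F)F`: O5, N3, C8, C1, C9, and back to O5. That is a five-membered ring, with oxygen and nitrogen as neighbours and a double bond from N3 to C8. What has become of the formal charges? They are gone: N3 and O5 are neutral as drawn. And the hydrogen on C8? It stays on C8. What about the two groups? Each is drawn unchanged on both sides, hanging from C9 and from C1.

What does the saddle point look like? The calculation describes the transition state as having the acetyl carbonyl group s-cis to the C1-C9 double bond, with the reacting atoms in a ring of five atoms.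

Each number in a solvent rests on single points at the gas-phase geometries, in electronic energy at B3LYP-D3(BJ)/def2-SVP, and is set against the gas phase; the barrier is counted from the complex of the two partners; up to 0.5 kcal/mol counts as about the same. The calculation gives a barrier of 11.5 kcal/mol in the gas phase. For acetonitrile, the conductor-like model raises the barrier by 0.5 kcal/mol; SMD raises it by 0.3 kcal/mol: both count as about the same as in the gas phase. For toluene, the conductor-like model raises the barrier by 0.3 kcal/mol; SMD raises it by 0.4 kcal/mol: both count as about the same as in the gas phase. Acetonitrile and toluene leave the barrier about where the other does, 0.2 kcal/mol apart, both in the conductor-like model. The charges are IAO charges. The labelled atoms, as drawn, are C8, N3 and O5 of the nitrile oxide and C1 and C9 of the other partner, and at them C8-C1 and O5-C9 form, C8-N3 drops to a double bond and C1-C9 drops to a single bond. The labelled atoms bear 0.20 e less charge, whatever its sign, at the transition state than at the reactant end of the path. Of every 100 steps computed alike whose labelled atoms bear over 0.10 e less charge, signs aside, at the transition state, acetonitrile in the conductor-like model lowers the barrier in 31, leaves it about the same in 36 and raises it in 33: this step is one of the 36 with about the same barrier; in SMD acetonitrile leaves this step's barrier about the same.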